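Notes to self on this one. Start at the reactant end, with the two molecules as drawn, each on its own side of the plus sign: `[CH2:1]=[N+:8]=[N-:9].CS[C:6]1=[CH:4]C(=O)C=CC1=O>>CS[C@@:6]12C(=O)C=CC(=O)[C@@H:4]1[N:9]=[N:8][CH2:1]2`

Read the left molecule. It is a three-atom chain: C1 bonded to N8, N8 bonded to N9, a formal plus charge on N8 and a formal minus charge on N9. C1 carries two hydrogens. The other molecule is a six-membered ring with two carbonyl groups and two carbon-carbon double bonds. One of those double bonds is C6-C4. C6 carries the sulfur-bound methyl group, and C4, its ring neighbour, carries a hydrogen.

Now compare the two sides. Two bonds form: C1-C6 and N9-C4. C1 meets the ring carbon with the sulfur group, and N9 meets the ring carbon with the hydrogen. A new five-membered ring closes, made of C1, N8, N9, C4 and C6, and it shares C6-C4 with the old ring. C6-C4 drops to a single bond, and C1-N8 drops to a single bond as well. The product is drawn with neutral nitrogens. Both carbonyl groups and the remaining carbon-carbon double bond appear on the product side as they do on the reactant side.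

As drawn, from left to right, this step is a 1,3-dipolar cycloaddition of a diazo compound to an alkene.

Conventions for these notes: the level is B3LYP-D3(BJ)/def2-SVP in the gas phase, the energies are given in electronic energy and a barrier is counted from the complex of the two partners, unless something else is named. Also, by bond order is meant the Wiberg bond order in the IAO basis.

The atoms to watch are C1 with C6, and N9 with C4. In the calculation, at 3% of the stretch of the path in which the bonds change, the electronic energy at B3LYP-D3(BJ)/def2-SVP in the gas phase is 8.0 kcal/mol above the complex of the two partners, with C1-C6 at 2.64 Å (bond order 0.06), N9-C4 at 2.61 Å (0.05).

Where on the stretch does the transition state lie? The transition state comes at 44% of the stretch of the path in which the bonds change.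

Does that count as early or late? Early or late is judged here by the bond orders: on average the two forming bonds have come 39% of their way at the transition state (early under 40%, late over 60%), which makes it early; the place on the way, in per cent of the stretch, is a second measure.

How high is the barrier? The calculation gives a 20.1 kcal/mol barrier in electronic energy above the complex of the two partners at B3LYP-D3(BJ)/def2-SVP in the gas phase. Its counterpart is a 20.4 kcal/mol barrier in electronic energy above the complex of the two partners at ωB97M-V/def2-TZVP//B3LYP-D3(BJ)/def2-SVP in the gas phase.

The path has a single stage.

Back to the same atom pairs, C1 with C6 and N9 with C4, now on the product side of the transition state. On this side, at 98% of the stretch of the path in which the bonds change, the electronic energy at B3LYP-D3(BJ)/def2-SVP in the gas phase is 5.0 kcal/mol below the complex of the two partners, with C1-C6 at 1.58 Å (bond order 0.93), N9-C4 at 1.64 Å (0.87).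

The point at 98% of that stretch is not the path's end: its energy stands 5.6 kcal/mol above the minimum at the product end of the path. For the whole step the calculation finds a -10.6 kcal/mol reaction energy in electronic energy between the minima at the two ends of the path at B3LYP-D3(BJ)/def2-SVP in the gas phase. On the same geometries the more reliable ωB97M-V/def2-TZVP gives this step a reaction energy of -20.3 kcal/mol.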